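The step as drawn is `[BH3-:8][NH3+:4].C/[N:2]=[CH:9]/c1cc(F)cc(F)c1>>[BH2:8][NH2:4].C[NH:2][CH2:9]c1cc(F)cc(F)c1`. As drawn, from left to right, this step is a transfer of two hydrogens from an amine borane to an imine. In the amine borane `[BH3-:8][NH3+:4]`, B8 carries three hydrogens, H8 among them, and a formal negative charge. N4 carries three hydrogens, H4 among them, and a formal positive charge. Beyond these hydrogens, B8 and N4 bear nothing except each other, and neither atom has a carbon group on it. In the imine `C/[N:2]=[CH:9]/c1cc(F)cc(F)c1`, N2 carries a methyl group and has a double bond to C9. C9 carries one hydrogen and a phenyl ring with two fluorine atoms, each meta to the ring carbon bonded to C9. The two atoms that give up hydrogen, B8 and N4, are bonded to each other, and the two atoms that receive hydrogen, N2 and C9, are also bonded to each other. At the nitrogen end, H4-N4 breaks and H4-N2 forms, placing a hydrogen from one nitrogen on the other. At the other end, B8-H8 breaks and H8-C9 forms, placing a hydrogen from boron on carbon. C9-N2 drops to a single bond. The step changes no bond to the methyl group, the phenyl ring or the fluorine atoms. In the product `C[NH:2][CH2:9]c1cc(F)cc(F)c1`, N2 now bears the former H4, and C9 now bears the former H8 beside its original hydrogen. In the product `[BH2:8][NH2:4]`, B8 and N4 each bear two hydrogens and neither carries a formal charge. The geometries come from B3LYP-D3(BJ)/def2-SVP; the barriers, electronic energies in the gas phase, count from the separated molecules. 14.3 kcal/mol at B3LYP/def2-SVP, 6.9 kcal/mol at B3LYP-D3(BJ)/def2-SVP: this step's barrier moves by -7.4 kcal/mol between the two. In its class, 52 steps computed alike, the same change comes to -7.4 kcal/mol in the median and to between -8.0 kcal/mol and -6.5 kcal/mol in eight of ten: this step lies inside that span. What to allow for on a next step of this class computed alike: 0.9 kcal/mol around the barrier at B3LYP/def2-SVP with the class's median added, as in eight of ten or more of these steps. On this step itself 14.3 kcal/mol with the median added gives 6.9 kcal/mol, 0.0 kcal/mol from the 6.9 kcal/mol at B3LYP-D3(BJ)/def2-SVP: within that allowance; with nothing added the two barriers lie 7.4 kcal/mol apart; this step is one of the 52 steps counted. This step's barrier is better taken from ωB97M-V/def2-TZVP, which on the same geometries gives 14.0 kcal/mol.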